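`C[C:3]#[N+:8][O-:2].N#CC/[N:1]=[CH:7]/c1ccccc1`

Both reactions share the partner `N#CC/[N:1]=[CH:7]/c1ccccc1`, and both join it in the same way to a three-atom unit made of C3, N8 and O2. Two bonds form, C3-N1 and O2-C7, while C3-N8 drops to a double bond and N1-C7 drops to a single bond. The atoms C3, N8, O2, C7 and N1 end up in a five-membered ring, with the phenyl group on C7 and the cyanomethyl group on N1. The methyl member, as drawn, is `C[C:3]#[N+:8][O-:2].N#CC/[N:1]=[CH:7]/c1ccccc1>>C[C:3]1=[N:8][O:2][C@@H:7](c2ccccc2)[N:1]1CC#N`.

The one change sits on C3: the methyl member starts from `C[C:3]#[N+:8][O-:2]`, the hydrogen member from `[CH:3]#[N+:8][O-:2]`. C3 is itself a reacting atom, one that gains a bond to N1, and O2 stands at the other end of the unit. What does a group on this carbon do to the barrier? Does it touch the new bond at C3 alone, or O2-C7 as well? And where does each path end?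

The level is ωB97M-V/def2-TZVP//B3LYP-D3(BJ)/def2-SVP in the gas phase, the energies are given in electronic energy and a barrier is counted from the separated molecules, unless something else is named. In the calculation, going from the hydrogen member to the methyl member lowers the barrier in electronic energy above the separated molecules at ωB97M-V/def2-TZVP//B3LYP-D3(BJ)/def2-SVP in the gas phase by 2.8 kcal/mol, from 12.1 kcal/mol to 9.3 kcal/mol.

Now to the two transition states, in each of which the reacting atoms form a ring of five atoms. Along the path, the transition state is early in both members. By bond order is meant the Wiberg bond order in the IAO basis, at B3LYP-D3(BJ)/def2-SVP. C3-N1 is the bond at the carbon that carries the changed group, and it is the one to ask about next: how far has it come in each member, and how far has O2-C7, at the other end of the unit? In the computed structures, the two members are about the same in the mean share of their change in bond order that the two forming bonds have made, the share of its change in bond order that C3-N1 has made and the share of its change in bond order that O2-C7 has made, all at the transition state.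

How evenly do the two new bonds change within each transition state? The synchronicity at the transition state of the hydrogen member, 0.69, is smaller than that at the transition state of the methyl member, 0.76.

The step ends at the ring `CC1=NO[C@@H](c2ccccc2)N1CC#N` for the methyl member and at `N#CCN1C=NO[C@H]1c1ccccc1` for the hydrogen member. What energy separates each ring from its starting molecules? Computed for the pair, the reaction energy in electronic energy between the separate, relaxed molecules of the two sides at ωB97M-V/def2-TZVP//B3LYP-D3(BJ)/def2-SVP in the gas phase for the hydrogen member, -40.0 kcal/mol, is higher than that for the methyl member, -42.0 kcal/mol.

How far does the effect on the barrier hang on the level? With the energies taken where the geometries were optimised, the barrier in electronic energy above the separated molecules at B3LYP-D3(BJ)/def2-SVP in the gas phase for the methyl member, 5.4 kcal/mol, is lower than that for the hydrogen member, 7.9 kcal/mol.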